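Which bonds have to be made and broken in `C[S@:4](=[O:8])[S:1][CH2:9]c1ccoc1>>C[S:4][OH:8].c1cc([CH:9]=[S:1])co1`, and what sits at the atoms that carry them? The step drawn here, read from left to right, is a syn elimination of a thiosulfinate over five centres, giving a thiocarbonyl compound and a sulfenic acid. The new bond is H9-O8, and the bonds that break are H9-C9 and S1-S4. In the reactant `C[S@:4](=[O:8])[S:1][CH2:9]c1ccoc1`, S4 is a stereocentre as drawn: it bears a methyl group, the doubly bonded O8 and S1. S1 links S4 to C9, a methylene carbon that holds H9, one further hydrogen and the beta carbon of a furan ring. H9 passes from C9 to O8. C9-S1 rises to a double bond, and S4-O8 drops to a single bond. At the saddle point the reacting atoms form a ring of five atoms. The product `C[S:4][OH:8]` is the sulfenic acid: S4 bears the methyl group and O8, and O8 bears the former H9. The product `[S:1]=[CH:9]c1ccoc1` is the thiocarbonyl compound: C9 carries one hydrogen, the furan ring and the doubly bonded S1. The zero of every barrier is the reactant at its lowest located minimum; a solvent model enters by single points alone, on the geometries optimised in the gas phase; every barrier here is an electronic energy at B3LYP-D3(BJ)/def2-SVP. This step's barrier stands at 16.4 kcal/mol in a conductor-like polarizable continuum model of acetonitrile and at 15.8 kcal/mol in the SMD (solvation model based on density) continuum model of acetonitrile, and the shift is -0.6 kcal/mol. Among the steps counted for the class, 89 in all, the median of the shifts is -0.5 kcal/mol, and -0.7 kcal/mol to -0.3 kcal/mol is the span of eight in ten; this step, itself counted, lies within that span. With a further step of the class in view, the barrier in the conductor-like model of acetonitrile less 0.5 kcal/mol serves as the estimate of the one in the SMD model of acetonitrile; that estimate has a margin of 0.2 kcal/mol (so far does the span reach from its median); that margin is on the change of model alone. This step's barrier by the rule is 16.4 kcal/mol less 0.5 kcal/mol, which is 15.9 kcal/mol, while the SMD model of acetonitrile gives 15.8 kcal/mol, a distance of 0.1 kcal/mol, inside the margin; had nothing been taken off, 0.6 kcal/mol would lie between the two. The def2-SVP basis is too small for the bonds of oxidised sulfur. On the same geometries the more reliable ωB97M-V/def2-TZVP puts this step's gas-phase barrier 11.0 kcal/mol higher than B3LYP-D3(BJ)/def2-SVP does.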